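What sits on the reacting atoms of `CC[C:2](C(=O)OC)=[N+:8]=[N-:1].c1coc([C:9]#[CH:4])n1>>CC[C@@:2]1(C(=O)OC)[N:8]=[N:1][CH:4]=[C:9]1c1ncco1`? C2, the carbon of the diazo unit, carries an ethyl group and a methyl ester group. N1 is the terminal nitrogen of that unit, joined to C2 through N8. In the other molecule, C9 carries an oxazole ring, C4 carries one hydrogen, and a triple bond joins the two.

What does the drawing ask of these atoms? The step drawn here, read from left to right, is a 1,3-dipolar cycloaddition of a diazo compound to an alkyne. C2-C9 forms and N1-C4 forms, so a ring of five atoms closes. C2-N8 drops to a single bond, C4-C9 drops to a double bond, and C2 ends up in the ring still bearing its ethyl and ester groups.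

How high should the barrier be? From the structures one would expect the ester on C2 to pull electron density out of the dipole and leave it a relatively poor donor. The forecaster reasoned that the oxazole ring would lower the alkyne's empty orbital somewhat. It expected the ethyl group on C2 to add resistance, since a carbon with four substituents would have to be built at the transition state. The alkyne should also have to bend considerably. The forecaster concluded that these effects would push the barrier somewhat above that of a simple diazo ester with an activated alkyne.

How far should the step run downhill? The forecaster argued that two pi bonds would be traded for two sigma bonds. It expected the new carbon-carbon double bond, conjugated to the oxazole ring, to help. The forecaster concluded that the step would run clearly downhill.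

So how high is the saddle point? Unless something else is named, barriers are counted from the separated molecules and given in electronic energy, in the gas phase, at ωB97M-V/def2-TZVP//B3LYP-D3(BJ)/def2-SVP. The calculation arrives at a 14.8 kcal/mol barrier at ωB97M-V/def2-TZVP//B3LYP-D3(BJ)/def2-SVP in the gas phase, in electronic energy, above the separated molecules. The blind forecast of 18.0 kcal/mol for the barrier in electronic energy above the separated molecules at ωB97M-V/def2-TZVP//B3LYP-D3(BJ)/def2-SVP in the gas phase was 3.2 kcal/mol too high.

Does that number stay put when the level changes? With the saddle point and the minima on both sides kept as optimised at B3LYP-D3(BJ)/def2-SVP, the barrier in electronic energy above the separated molecules in the gas phase comes to 10.5 kcal/mol at B3LYP-D3(BJ)/def2-SVP, 9.6 kcal/mol at B3LYP-D3(BJ)/6-31G(d), 9.8 kcal/mol at PBE0-D3(BJ)/def2-SVP and 14.8 kcal/mol at ωB97M-V/def2-TZVP. Two of these levels can be held against the level of the geometry itself. With B3LYP-D3(BJ)/def2-SVP as the reference, B3LYP-D3(BJ)/6-31G(d)//B3LYP-D3(BJ)/def2-SVP moves the barrier, counted from the separated molecules, by no more than 0.9 kcal/mol, in electronic energy in the gas phase: the two values count as about the same. With B3LYP-D3(BJ)/def2-SVP as the reference, PBE0-D3(BJ)/def2-SVP//B3LYP-D3(BJ)/def2-SVP moves the barrier, counted from the separated molecules, by no more than 0.7 kcal/mol, in electronic energy in the gas phase: the two values count as about the same.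

What does a surrounding medium do to the barrier? One solvent comes first, under two continuum models. Going from the gas phase to a conductor-like polarizable continuum model of toluene at B3LYP-D3(BJ)/def2-SVP, in electronic energy, raises the barrier, counted from the separated molecules, by 1.2 kcal/mol. Going from the gas phase to the SMD (solvation model based on density) continuum model of toluene at B3LYP-D3(BJ)/def2-SVP, in electronic energy, moves the barrier, counted from the separated molecules, by 1.0 kcal/mol: the two values count as about the same. A second solvent comes next, under the same two models. Going from the gas phase to a conductor-like polarizable continuum model of acetonitrile at B3LYP-D3(BJ)/def2-SVP, in electronic energy, raises the barrier, counted from the separated molecules, by 2.2 kcal/mol. Going from the gas phase to the SMD (solvation model based on density) continuum model of acetonitrile at B3LYP-D3(BJ)/def2-SVP, in electronic energy, raises the barrier, counted from the separated molecules, by 1.5 kcal/mol.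

Where does the step lead? The calculation ends at a reaction energy of -53.1 kcal/mol at ωB97M-V/def2-TZVP//B3LYP-D3(BJ)/def2-SVP in the gas phase, in electronic energy, between the separate, relaxed molecules of the two sides. The blind forecast of -38.0 kcal/mol for the reaction energy in electronic energy between the separate, relaxed molecules of the two sides at ωB97M-V/def2-TZVP//B3LYP-D3(BJ)/def2-SVP in the gas phase was 15.1 kcal/mol too high. The path itself spans a reaction energy of -46.5 kcal/mol at ωB97M-V/def2-TZVP//B3LYP-D3(BJ)/def2-SVP in the gas phase, in electronic energy, between the minima at the two ends of the path. Beside it stands a reaction energy of -41.6 kcal/mol at B3LYP-D3(BJ)/def2-SVP in the gas phase, in electronic energy, between the minima at the two ends of the path.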